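This discussion starts from what was visible in advance: the structures, the bonds that change, the level and the medium. Every number of the calculation stayed hidden from the forecaster. The drawing tells which atoms must meet; it gives no height for the saddle point and no distance across either gap.

The reaction as drawn is `C1CC1[N+:8](=[CH2:3])[O-:9].C[C:6](C)=[CH:5]C(=O)C(F)(F)F>>C[C:6]1(C)[CH2:3][N:8](C2CC2)[O:9][C@@H:5]1C(=O)C(F)(F)F`. The step drawn here, read from left to right, is a 1,3-dipolar cycloaddition of a nitrone to an alkene. Partner A is `[CH2:3]=[N+:8]([O-:9])C1CC1`, which bears C3, N8 and O9, and partner B is `C[C:6](C)=[CH:5]C(=O)C(F)(F)F`, which bears C5 and C6.

In partner A, C3 is a methylene end, double-bonded to N8. N8 carries the formal positive charge, the cyclopropyl ring and O9, and O9 carries the formal negative charge. In partner B, C6 is double-bonded to C5. C6 bears two methyl groups, while C5 bears one hydrogen and the trifluoroacetyl group. Two bonds form, C3-C6 and O9-C5, and the product holds a five-membered ring of C3, N8, O9, C5 and C6. C3-N8 drops to a single bond and C6-C5 drops to a single bond.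

From these structures the forecaster reasoned that the trifluoromethyl ketone should make the alkene a good partner for the nitrone oxygen. The forecaster expected the two methyl groups on C6 to make the approach of C3 costly. The forecaster thought that O9 should reach C5 with ease, and that C3-C6 should trail behind. O9-C5 would then be the shorter of the two forming bonds at the saddle point, and C3-C6 would be the longer. The forecaster judged that the two methyl groups should raise the barrier, and that the ketone should hold it down. The forecaster concluded that one bond partly formed and the other still long should mean a central position along the path.

For the energies that come next, here the level is ωB97M-V/def2-TZVP//B3LYP-D3(BJ)/def2-SVP in the gas phase, energies are told in electronic energy and a barrier is measured from the separated molecules, save where something else is named. The optimised saddle point has a single imaginary frequency of 423i cm-1. It is endo, with the trifluoroacetyl carbonyl group s-cis to the C6-C5 double bond, and its reacting atoms form a ring of five atoms. How high does this point lie? One figure for the climb is a barrier of 3.2 kcal/mol at B3LYP-D3(BJ)/def2-SVP in the gas phase, in electronic energy, above the separated molecules. The other figure is a barrier of 11.0 kcal/mol at ωB97M-V/def2-TZVP//B3LYP-D3(BJ)/def2-SVP in the gas phase, in electronic energy, above the separated molecules. The blind forecast of 14.0 kcal/mol for the barrier in electronic energy above the separated molecules at ωB97M-V/def2-TZVP//B3LYP-D3(BJ)/def2-SVP in the gas phase was 3.0 kcal/mol too high.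

The step as drawn comes to a -28.8 kcal/mol reaction energy at ωB97M-V/def2-TZVP//B3LYP-D3(BJ)/def2-SVP in the gas phase, in electronic energy, between the separate, relaxed molecules of the two sides. On the cost of reaching the saddle point, the electronic distortion energy of partner B at B3LYP-D3(BJ)/def2-SVP in the gas phase, 15.2 kcal/mol, is larger than that of partner A, 12.7 kcal/mol. Set against these distortions is an electronic interaction energy of -24.8 kcal/mol between the two distorted partners at the transition state at B3LYP-D3(BJ)/def2-SVP in the gas phase.

What do the forming bonds look like at this point? The optimised structure has C3-C6 at 1.93 Å at the transition state. The forecast of 2.30 Å for C3-C6 was 0.37 Å too long. The other forming bond appears with O9-C5 at 2.42 Å. The forecast of 2.05 Å for O9-C5 was 0.37 Å too short. For comparison, the ring of the product has C3-C6 at 1.54 Å at the product end of the path and O9-C5 at 1.41 Å.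

For the bonds themselves, charges are IAO charges and bond orders are Wiberg bond orders in the IAO basis, at B3LYP-D3(BJ)/def2-SVP. On that scale, the bond order of O9-C5 at the transition state, 0.20, is smaller than that of C3-C6, 0.54. C3-C6 has covered 55% of the way to its product bond order at the transition state, and O9-C5 has covered 20% of the way to its product bond order. Inside the two partners the structure shows C3-N8 with a bond order of 1.25, C6-C5 with a bond order of 1.32 and N8-O9 with a bond order of 1.32. Between the partners, partner A has given up 0.16 e of charge at the transition state, and partner B has taken up 0.16 e of charge at the transition state. The motion across the saddle point can be read as well: of the stretching of the two forming bonds in the imaginary mode, C3-C6 makes up 94%. The two forming bonds come with a synchronicity of 0.53 at the transition state. On average the two forming bonds stand at 37% of their change in bond order at the transition state. The blind forecast that the transition state would be central does not hold: the saddle point is early.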